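Start at the reactant end of the path, with two molecules on the table and no new bond between them. The reaction as drawn is `CC[C:9](C(=O)OC)=[N+:4]=[N-:7].CC(=O)[C:8]#[CH:1]>>CC[C@@:9]1(C(=O)OC)[N:4]=[N:7][CH:1]=[C:8]1C(C)=O`. As drawn, from left to right, this step is a 1,3-dipolar cycloaddition of a diazo compound to an alkyne.

Take the drawing apart the way you would when planning a synthesis. In the diazo compound, C9 carries an ethyl group and a methyl ester. It is double-bonded to N4, which holds the formal positive charge, and N4 is double-bonded in turn to N7, the end nitrogen, which holds the formal negative charge. In the alkyne, C8 carries the acetyl group and is triple-bonded to C1, the terminal carbon with its one hydrogen. On the right of the arrow stands a five-membered ring: C9, N4, N7, C1 and C8 in that order, closed by a bond from C8 back to C9. C9 keeps its ethyl group and its ester, and the acetyl group stays on C8. Neither of those carbonyl groups gains or loses a bond in the drawing.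

Now count what has to change. Two bonds form, C9-C8 and N7-C1. C9-N4 drops to a single bond, and the triple bond C8-C1 drops to a double bond. The formal charges on N4 and N7 are gone on the right.

Now for the numbers and what they mean. Barriers are counted from the complex of the two partners; unless something else is named they are given in electronic energy, in the gas phase, at B3LYP-D3(BJ)/def2-SVP. Charges are IAO charges and bond orders are Wiberg bond orders in the IAO basis.

On the climb, the pairs of atoms to watch are C9 with C8 and N7 with C1. The point at 1% of the stretch of the path in which the bonds change has an electronic energy at B3LYP-D3(BJ)/def2-SVP in the gas phase of 7.8 kcal/mol above the complex of the two partners, with 2.70 Å for C9-C8 (bond order 0.04), 2.53 Å for N7-C1 (0.07).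

A chemist wants the top of the hill next. Where does the transition state lie? The transition state comes at 37% of the stretch of the path in which the bonds change. How high is it? The calculation gives a 17.1 kcal/mol barrier in electronic energy above the complex of the two partners at B3LYP-D3(BJ)/def2-SVP in the gas phase. Beside it stands a 19.4 kcal/mol barrier in electronic energy above the complex of the two partners at ωB97M-V/def2-TZVP//B3LYP-D3(BJ)/def2-SVP in the gas phase. And how far have the two new bonds come at that top? The two forming bonds have made 29% of their change in bond order at the transition state, on average: by that measure (under 40% early, over 60% late) it is early; where it lies on the way, in per cent of the stretch, is another measure. The path has a single stage.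

Past the top, C9-C8 and N7-C1 are again the bonds to read, with C1 and C8 as the carbons of the old triple bond. The point at 75% of the stretch of the path in which the bonds change has an electronic energy at B3LYP-D3(BJ)/def2-SVP in the gas phase of 6.0 kcal/mol below the complex of the two partners, with 1.89 Å for C9-C8 (bond order 0.72), 1.67 Å for N7-C1 (0.87). The path goes on beyond the point at 75% of that stretch: the energy there is still 34.7 kcal/mol above the minimum at the product end of the path. The step has a reaction energy of -40.7 kcal/mol in electronic energy between the minima at the two ends of the path at B3LYP-D3(BJ)/def2-SVP in the gas phase.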